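Notes on one step, for later. All the forecaster had was the drawn structures, the bonds that change, the level, the medium and the question; it had no number from the calculation.

The step as drawn: `C[S:8]Cc1cc(F)cc(F)c1.CO[CH2:7][Br:2]>>CO[CH2:7][S@@+:8](C)Cc1cc(F)cc(F)c1.[Br-:2]`. The step drawn here, read from left to right, is a bimolecular alkylation of a sulfide by an alkyl halide to a sulfonium salt. Keeping the names straight: partner A is `C[S:8]Cc1cc(F)cc(F)c1`, which bears S8, and partner B is `CO[CH2:7][Br:2]`, which bears Br2 and C7. Reading the drawing, S8 carries a methyl group and a methylene link to a ring with two fluorine atoms. C7 stands between the methoxy oxygen and Br2. S8-C7 forms and C7-Br2 breaks in the same step. S8 ends with a formal positive charge, and Br2 leaves as bromide.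

The forecaster reasoned that the sulfur would be a good soft nucleophile. It thought the two ring fluorines would damp the sulfur's donor ability somewhat. The forecaster judged the electrophile to be the more important factor. The lone pair on the methoxy oxygen should stabilize positive charge developing at C7 as bromide departs. That should make C7-Br2 unusually labile and should give the transition state an ion-pair-like look. The forecaster argued that a polar medium would accommodate the separation of charge and would lower the barrier further. The forecaster guessed a figure for the barrier above the complex of the two partners. The forecaster expected C7-Br2 to be stretched at the transition state. It also expected S8-C7 to be still long there, since oxygen donation should leave sulfur needing little bonding to push bromide off. It guessed a length for each of the two bonds. The forecaster judged that the stretched bond to bromine and the unfinished bond to sulfur would balance in a central transition state.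

On to the calculation, geometry first. The optimised saddle point has S8-C7 at 2.65 Å at the transition state. The forecast of 2.50 Å for S8-C7 was 0.15 Å too short, which counts as a hit. At its end point, the sulfonium product has S8-C7 at 1.90 Å at the product end of the path.

Now the bond to bromine. The calculation starts it from C7-Br2 at 2.07 Å at the reactant end of the path and has C7-Br2 at 2.82 Å at the transition state. The forecast of 2.60 Å for C7-Br2 was 0.22 Å too short.

Next come bond orders and charges, and the convention needs writing down once. By bond order is meant the Wiberg bond order in the IAO basis, by charge the IAO charge, at B3LYP-D3(BJ)/ma-def2-SVP (with p functions on hydrogen). The saddle point carries an S8-C7 bond order of 0.27 at the transition state and a C7-Br2 bond order of 0.23. Measured against the two ends of the path, S8-C7 has made 30% of its change in bond order, and C7-Br2 has made 74% of its change in bond order. For the pair, the two forming and breaking bonds have made 52% of their change in bond order on average. The calculation also gives a synchronicity of 0.58 at the transition state. As for the position of the saddle point, the blind forecast that the transition state would be central holds: the transition state is central. Along the path the bonds change in one stage.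

Charges now, atom by atom, each at the reactant end and then at the saddle point. For the leaving atom, the calculation has -0.25 e on Br2 at the reactant end of the path and then -0.81 e on Br2 at the transition state. On the sulfur side stand 0.05 e on S8 at the reactant end of the path and then 0.20 e on S8 at the transition state. The carbon between them has -0.02 e on C7 at the reactant end of the path and then 0.09 e on C7 at the transition state.

That leaves the energetics, so the convention for those goes here. Barriers are counted from the complex of the two partners; unless something else is named they are given in electronic energy, in a conductor-like polarizable continuum model of acetonitrile, at ωB97M-V/def2-TZVP//B3LYP-D3(BJ)/ma-def2-SVP (with p functions on hydrogen); the geometries were optimised in that medium too.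

Which pairing of frontier orbitals lies closer in energy? The gap from the HOMO of partner B to the LUMO of partner A at B3LYP-D3(BJ)/ma-def2-SVP (with p functions on hydrogen), 6.6 eV, is larger than the gap from the HOMO of partner A to the LUMO of partner B at B3LYP-D3(BJ)/ma-def2-SVP (with p functions on hydrogen), 5.5 eV.

What does it cost to bend each partner into its saddle-point shape? The electronic distortion energy of partner A at B3LYP-D3(BJ)/ma-def2-SVP (with p functions on hydrogen) in a conductor-like polarizable continuum model of acetonitrile, 0.4 kcal/mol, is smaller than that of partner B, 13.0 kcal/mol. The same geometry also carries an electronic interaction energy of -11.5 kcal/mol between the two distorted partners at the transition state at B3LYP-D3(BJ)/ma-def2-SVP (with p functions on hydrogen) in a conductor-like polarizable continuum model of acetonitrile.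

Across the whole step, the calculation has a -3.7 kcal/mol reaction energy in electronic energy between the minima at the two ends of the path at ωB97M-V/def2-TZVP//B3LYP-D3(BJ)/ma-def2-SVP (with p functions on hydrogen) in a conductor-like polarizable continuum model of acetonitrile.

Last question: how high is the saddle point? The calculation arrives at a barrier of 11.5 kcal/mol in electronic energy above the complex of the two partners at ωB97M-V/def2-TZVP//B3LYP-D3(BJ)/ma-def2-SVP (with p functions on hydrogen) in a conductor-like polarizable continuum model of acetonitrile. The blind forecast of 11.0 kcal/mol for the barrier in electronic energy above the complex of the two partners at ωB97M-V/def2-TZVP//B3LYP-D3(BJ)/ma-def2-SVP (with p functions on hydrogen) in a conductor-like polarizable continuum model of acetonitrile was 0.5 kcal/mol too low, which counts as a hit.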